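In `C=CC[N+:5](=[CH2:6])[O-:3].O=C(C(F)(F)F)[CH:8]=[CH2:7]>>C=CC[N:5]1[CH2:6][C@@H:8](C(=O)C(F)(F)F)[CH2:7][O:3]1`, the bonds to be made are C6-C8 and O3-C7. The step drawn here, read from left to right, is a 1,3-dipolar cycloaddition of a nitrone to an alkene. The nitrone on the left carries an allyl group on N5, which also holds a double bond to the methylene carbon C6 and a single bond to O3; N5 bears the formal positive charge and O3 the formal negative charge. Its partner is a vinyl ketone: C8 and C7 are the two carbons of the alkene, C7 is a terminal methylene, and C8 bears one hydrogen and the trifluoroacetyl group. No bond is drawn as breaking outright. Instead, C6-N5 drops to a single bond, and C8-C7 drops to a single bond. The right side shows one molecule, an isoxazolidine: a saturated ring of five atoms running N5, C6, C8, C7, O3 and closing through the bond between O3 and N5. The formal charges are gone, with N5 and O3 both neutral. C6 and C7 are methylene carbons of the ring. C8, now bonded to C6, C7, the carbonyl carbon and one hydrogen, is a stereocentre, drawn in one configuration. All energies are electronic energies in the gas phase; both levels are run on one set of geometries, from B3LYP-D3(BJ)/def2-SVP; a reaction energy is the difference between the separate, relaxed molecules of the two sides. For this step the calculation gives a reaction energy of -30.3 kcal/mol at B3LYP-D3(BJ)/def2-SVP and of -23.0 kcal/mol at B3LYP-D3(BJ)/def2-TZVP; that is a shift of +7.3 kcal/mol. Within the class, over 482 counted steps, the median shift is +7.3 kcal/mol, with eight of ten between +6.2 kcal/mol and +8.4 kcal/mol; this step, one of those counted, lies inside that span. Given a further step of the class, its reaction energy at B3LYP-D3(BJ)/def2-SVP plus 7.3 kcal/mol stands for the one at B3LYP-D3(BJ)/def2-TZVP, allowing 1.1 kcal/mol, that span's farthest reach from its median; the margin tells how well the one level can stand in for the other in this class, not how accurate either is. Worked on this step, -30.3 kcal/mol plus 7.3 kcal/mol makes -23.0 kcal/mol: the value at B3LYP-D3(BJ)/def2-TZVP, to the tenth. This step's reaction energy is better taken from ωB97M-V/def2-TZVP, which on the same geometries gives -33.6 kcal/mol.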